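The forecaster pictured a bicyclic adduct of a furan and an alkyne. The step as drawn is `COC(=O)[C:9]1=[C:7](c2ccccc2Cl)[C@H:2]2O[C@@H:6]1[CH:8]=[CH:5]2>>COC(=O)[c:9]1[c:7](-c2ccccc2Cl)[cH:2]o[cH:6]1.[CH:5]#[CH:8]`. The step drawn here, read from left to right, is a retro-Diels-Alder loss of an alkyne from a 7-oxanorbornadiene to a furan.

Reading the labels, the reactant has two bridgehead carbons, C2 and C6, joined to each other through the bridging oxygen. C2 is also bonded to C7, which carries the chlorophenyl group, and C6 is bonded to C9, which carries the ester group. C7 and C9 share a double bond in the ring of five atoms made up of C2, C7, C9, C6 and the oxygen. The remaining bridge consists of C5 and C8, also joined by a double bond, and C2-C5 and C6-C8 tie it to the bridgeheads. Those two bonds break. C5 and C8 leave as acetylene with a triple bond between them. The ring of five atoms remains as the furan, in which C7-C9 drops to a single bond while C2-C7 and C9-C6 rise to double bonds.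

The forecaster reasoned that the new furan ring would stabilise the product. It reasoned that opening the bicyclic frame would also release energy. The forecaster concluded that the transition state should therefore lie early. The forecaster expected both breaking bonds to be stretched only moderately from a normal single-bond length at that point. The two bridgeheads should offer nearly equivalent surroundings, so the forecaster expected two nearly equal distances. The forecaster judged that the bond on the ester side might come out very slightly longer. The forecaster reasoned that the driving force of the furan ring would ease the climb.

Geometry comes next. The reactant has C2-C5 measuring 1.55 Å at the reactant end of the path and C6-C8 measuring 1.55 Å. The optimised structure at the top of the climb has C2-C5 measuring 2.23 Å at the transition state; the forecast of 2.08 Å for C2-C5 was 0.15 Å too short, which counts as a hit. At the other bridgehead stands C6-C8 measuring 2.07 Å; the forecast of 2.12 Å for C6-C8 was 0.05 Å too long, which counts as a hit. The guess that the bond on the ester side might come out slightly longer does not hold, however: C6-C8 is shorter than C2-C5.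

The electrons can be followed through the same structure. The bond orders are of Wiberg's kind, in the IAO basis and the charges are IAO charges, at B3LYP-D3(BJ)/def2-SVP. The two breaking bonds carry a bond order of 0.35 for C2-C5 at the transition state and a bond order of 0.42 for C6-C8. In the ring that becomes the furan stand a bond order of 1.31 for C2-C7, a bond order of 1.25 for C9-C6 and a bond order of 1.42 for C7-C9. The departing fragment has a bond order of 2.49 for C8-C5. One of its carbons carries a charge of -0.16 e on C5 at the reactant end of the path and a charge of -0.21 e on C5 at the transition state. Its partner carries a charge of -0.15 e on C8 at the reactant end of the path and a charge of -0.20 e on C8 at the transition state.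

How far along the path does this structure stand? C2-C5 has covered 63% of the way to its product bond order, and C6-C8 has covered 57% of the way to its product bond order. On average the two breaking bonds stand at 60% of their change in bond order. The blind forecast that the transition state would be early does not hold: this is a late transition state. The same structure has a synchronicity of 0.94 at the transition state, and the path runs in one stage.

Energies remain to be settled. Barriers are counted from the minimum at the reactant end of the path; unless something else is named they are given in free energy (low modes after Grimme, 1 atm), in the gas phase, at ωB97M-V/def2-TZVP//B3LYP-D3(BJ)/def2-SVP. Between the two ends of the step the calculation places a reaction energy in free energy (low modes after Grimme, 1 atm) between the minima at the two ends of the path at ωB97M-V/def2-TZVP//B3LYP-D3(BJ)/def2-SVP in the gas phase that comes to 7.6 kcal/mol. A continuum medium enters as a further test of the climb: going from the gas phase to the SMD (solvation model based on density) continuum model of acetonitrile at B3LYP-D3(BJ)/def2-SVP, in electronic energy, moves the barrier, counted from the reactant at its lowest located minimum, by 0.2 kcal/mol, which counts as about the same. With the saddle point and the minima on both sides kept as optimised at B3LYP-D3(BJ)/def2-SVP, the barrier in free energy (low modes after Grimme, 1 atm) above the minimum at the reactant end of the path in the gas phase comes to 33.4 kcal/mol at B3LYP-D3(BJ)/def2-SVP, 35.6 kcal/mol at B3LYP-D3(BJ)/6-31G(d), 37.3 kcal/mol at M06-2X/6-31G(d), 39.2 kcal/mol at ωB97X-D/def2-TZVP and 38.1 kcal/mol at ωB97M-V/def2-TZVP. The blind forecast of 30.0 kcal/mol for the barrier in free energy (low modes after Grimme, 1 atm) above the minimum at the reactant end of the path at ωB97M-V/def2-TZVP//B3LYP-D3(BJ)/def2-SVP in the gas phase was 8.1 kcal/mol too low.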